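`[CH:2]#[N+:5][CH2-:8].C/[CH:4]=[CH:9]/C=O>>C[C@@H:4]1[CH:2]=[N:5][CH2:8][C@H:9]1C=O`

`CC[C:2]#[N+:5][CH2-:8].C/[CH:4]=[CH:9]/C=O>>CC[C:2]1=[N:5][CH2:8][C@H:9](C=O)[C@H:4]1C`

Taken from left to right as drawn, the one reaction is a 1,3-dipolar cycloaddition of a nitrile ylide to an alkene and so is the other.

The hydrogen member and the ethyl member have the same alkene on the left-hand side, with a methyl group on C4 and a formyl group on C9. Beside it stands a nitrile ylide, the chain C2, N5, C8, whose end C8 is a methylene carbon. The right-hand side of each reaction is one molecule, with a five-membered ring of four carbons and one nitrogen. For both members the right-hand side has two bonds that the left-hand side lacks: C2-C4 and C8-C9 form, joining the two ends of the ylide to the two alkene carbons. The C4-C9 double bond drops to a single bond. The carbon-nitrogen triple bond of the ylide appears in the ring as a carbon-nitrogen double bond. The one group changed from member to member stands on C2: a hydrogen atom in the hydrogen member, an ethyl group in the ethyl member. On each side it sits directly on an atom whose bonds change. On the left-hand side C2 is the ylide end bonded to N5; on the right-hand side C2 is a ring carbon bonded to both N5 and C4.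

Either member's reaction energy is a difference between the separate, relaxed molecules of the two sides: right-hand side less left-hand side; only the medium changes; the reaction energies stay electronic and at B3LYP-D3(BJ)/def2-SVP; the same structures, those optimised in the gas phase, are used in both media; lower means more negative or less positive, and a lower member is named only where the two differ by more than 1.0 kcal/mol.

The hydrogen member has a reaction energy of -64.9 kcal/mol in the gas phase, the ethyl member one of -66.4 kcal/mol; the two differ by 1.5 kcal/mol, with the ethyl member the lower.

The reaction energies in a conductor-like polarizable continuum model of acetonitrile are -63.5 kcal/mol (the hydrogen member) and -65.5 kcal/mol (the ethyl member); the ethyl member's reaction energy is the lower of the two, by 2.0 kcal/mol.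

On paper, the ethyl member's reaction forwards and the hydrogen member's backwards add up to an exchange, whose energy is the ethyl member's reaction energy less the hydrogen member's.

As the medium changes, the hydrogen member's reaction energy shifts by +1.4 kcal/mol, the ethyl member's by +0.9 kcal/mol; that takes the difference from -1.5 kcal/mol to -2.0 kcal/mol: a change of 0.5 kcal/mol.

For 149 pairs from 176 reactions of the class, one reaction energy shifts by 0.5 kcal/mol and a pair's difference by 0.4 kcal/mol (median sizes); in eight pairs out of ten the difference changes by 0.6 kcal/mol at most; for the 115 pairs that can be ranked in the gas phase, the ranking in the conductor-like model of acetonitrile is the same in 111, reversed in none and too close to call in 4; this pair is part of that count.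

For one more pair from the class, the difference in the gas phase is kept as the estimate in the conductor-like model of acetonitrile, with 0.6 kcal/mol either way covering eight cases out of ten; of the 115 ranked pairs the ranking survives in 111; the 0.4 kcal/mol of a difference compares with 0.5 kcal/mol for a reaction energy on its own: larger, though not double; the accuracy of the continuum model is not what these counts test.

In this pair the difference changes by 0.5 kcal/mol, within the rule's 0.6 kcal/mol; the ranking is the same both times: the ethyl member lies lower in the gas phase and in the conductor-like model of acetonitrile.

How often such an estimate holds was counted on some computed cases of the class; for further cases it may hold less often.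

B3LYP-D3(BJ)/def2-SVP puts the gas-phase reaction energies too high: on the same geometries ωB97M-V/def2-TZVP gives -71.5 kcal/mol for the hydrogen member and -73.9 kcal/mol for the ethyl member.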